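The forecaster could see the structures, the bonds that change, the level and the medium; it could see no number of the calculation.

What is on the page? The step as drawn is `F/[CH:8]=[CH:6]/[CH:4]=[CH2:1].FC(F)[CH:5]=[O:3]>>FC(F)[C@H:5]1[CH2:1][CH:4]=[CH:6][C@@H:8](F)[O:3]1`. The step drawn here, read from left to right, is a hetero-Diels-Alder reaction of a diene with a heterodienophile. Partner A is `[CH2:1]=[CH:4]/[CH:6]=[CH:8]/F`, which bears C1, C4, C6 and C8, and partner B is `[O:3]=[CH:5]C(F)F`, which bears O3 and C5.

Which bonds change in the drawing? Two bonds form, C1-C5 and C8-O3. In the product, C5 bears the difluoromethyl group, C8 bears the fluorine, and O3 links C5 and C8 in a six-membered ring. C4-C6 rises to a double bond, while C1-C4, C6-C8 and C5-O3 each drop to a single bond.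

What should the forecaster make of these structures? It reasoned that the difluoromethyl group would withdraw strongly from the carbonyl and make C5 quite electrophilic. It thought that the fluorine on C8 would push density toward C1. The forecaster concluded that C1 would attack C5 and that the oxygen closing onto C8 would trail. It expected C1-C5 to be considerably more advanced at the transition state, and it expected C8-O3 to stay long. The forecaster argued that the fluorine on C8 and the repulsion of the oxygen lone pairs would lengthen that carbon-oxygen bond further.

How high should the climb be? The forecaster judged that uncatalysed carbonyl partners with simple dienes would be sluggish. It reasoned that bringing two molecules together would add an entropy penalty on top of the electronic barrier.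

And where on the path should the transition state sit? The forecaster assumed that the diene would be only partly bent toward the product. It concluded that one bond well formed and the other only beginning would make the transition state central.

How long are the forming bonds in the calculation? The computed path has a C1-C5 distance of 1.53 Å at the product end of the path and a C1-C5 distance of 2.01 Å at the transition state. The forecast of 2.05 Å for C1-C5 is 0.04 Å longer than the calculated value and counts as a hit. For the bond to oxygen, the optimised structures give a C8-O3 distance of 1.38 Å at the product end of the path and a C8-O3 distance of 2.15 Å at the transition state. The forecast of 2.35 Å for C8-O3 is 0.20 Å longer than the calculated value.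

How far have the bonds come at that point? Bond orders are Wiberg bond orders in the IAO basis and charges are IAO charges, at B3LYP-D3(BJ)/def2-SVP. Within the diene frame, the transition state holds C1-C4 with a bond order of 1.41 at the transition state, C4-C6 with a bond order of 1.39 and C6-C8 with a bond order of 1.46. The carbonyl of partner B has C5-O3 with a bond order of 1.47. The new bonds stand at C1-C5 with a bond order of 0.47 and C8-O3 with a bond order of 0.26. C1-C5 has made 46% of its change in bond order, and C8-O3 has made 24% of its change in bond order. The two forming bonds have made 35% of their change in bond order on average. The blind forecast that the transition state would be central does not hold: the transition state is early.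

Does the path pause anywhere on the way? The path has a single stage.

What passes between the two molecules by then? Partner A has given up 0.28 e of charge at the transition state, and partner B has taken up 0.28 e of charge at the transition state. The gap from the HOMO of partner B to the LUMO of partner A at B3LYP-D3(BJ)/def2-SVP, 6.9 eV, is larger than the gap from the HOMO of partner A to the LUMO of partner B at B3LYP-D3(BJ)/def2-SVP, 4.6 eV.

What does it cost to bring the partners into this shape, and what does the step give back? Unless the sentence names something else, read every energy as free energy (low modes after Grimme, 1 M) at ωB97M-V/def2-TZVP on geometries from B3LYP-D3(BJ)/def2-SVP in the gas phase and every barrier as measured from the separated molecules. The electronic distortion energy of partner A at B3LYP-D3(BJ)/def2-SVP in the gas phase, 22.0 kcal/mol, is larger than that of partner B, 14.7 kcal/mol. The two partners then meet with an electronic interaction energy of -27.1 kcal/mol between the two distorted partners at the transition state at B3LYP-D3(BJ)/def2-SVP in the gas phase. Across the whole step, the calculation arrives at a -22.9 kcal/mol reaction energy at ωB97M-V/def2-TZVP//B3LYP-D3(BJ)/def2-SVP in the gas phase, in free energy (low modes after Grimme, 1 M), between the separate, relaxed molecules of the two sides.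

How high, then, is the climb to the transition state? Counted in electronic energy, the step has a barrier of 9.5 kcal/mol at B3LYP-D3(BJ)/def2-SVP in the gas phase, in electronic energy, above the separated molecules. On the geometries optimised at B3LYP-D3(BJ)/def2-SVP, the saddle point's and those of the minima on both sides, the barrier in free energy (low modes after Grimme, 1 M) above the separated molecules in the gas phase comes to 23.8 kcal/mol at B3LYP-D3(BJ)/def2-SVP, 29.4 kcal/mol at M06-2X/def2-TZVP, 30.1 kcal/mol at ωB97X-D/6-311+G(d,p), 27.0 kcal/mol at ωB97X-D/def2-SVP and 30.0 kcal/mol at ωB97M-V/def2-TZVP. The blind forecast of 29.0 kcal/mol for the barrier in free energy (low modes after Grimme, 1 M) above the separated molecules at ωB97M-V/def2-TZVP//B3LYP-D3(BJ)/def2-SVP in the gas phase lies 1.0 kcal/mol under the calculated value and counts as a hit.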